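How high is the pass that carries the oxygen of an alcohol onto a carbon while its hydrogen crosses to a terminal oxygen? Let us put the step on the board: `FC[C:4](CF)=[O+:6][O-:2].N#Cc1cccc(C[OH:1])c1>>N#Cc1cccc(C[O:1][C:4](CF)(CF)[O:6][OH:2])c1`. As drawn, from left to right, this step is an addition of the O-H bond of a single water or alcohol molecule across a carbonyl oxide, computed in the gas phase. On our board, partner A is `[O-:2][O+:6]=[C:4](CF)CF`, which bears O2, C4 and O6, and partner B is `N#Cc1cccc(C[OH:1])c1`, which bears O1 and H1.

We start by reading the drawing. Two bonds form, C4-O1 and O2-H1, and one breaks, O1-H1. C4-O6 drops to a single bond, while the link between the two oxygens of partner A stays in place. In partner A, C4 carries two fluoromethyl groups, O6 bears a formal plus charge and O2 a formal minus charge. In partner B, O1 sits on a methylene group on a benzene ring, and the cyano group stands meta to that methylene.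

That leaves us with several open questions. Does H1 leave O1 while C4-O1 is still forming, or does it wait? Does anything sit between the two ends of the path? Which partner gives electrons?

Let us go to the saddle point and ask how long the three bonds are there. The optimised structure has 1.97 Å for C4-O1 and 1.46 Å for O2-H1 and 1.08 Å for O1-H1 at the transition state.

Lengths alone leave progress unclear, and we need a yardstick for it: bond orders are Wiberg bond orders in the IAO basis and charges are IAO charges, at B3LYP-D3(BJ)/def2-SVP. On that scale, C4-O1 has covered 37% of the way to its product bond order at the transition state, O2-H1 has covered 24% of the way to its product bond order, and O1-H1 has covered 22% of the way to its product bond order. For the hydrogen in transit, along the path O2-H1 and O1-H1 change together. Over all three bonds, the three forming and breaking bonds have made 28% of their change in bond order on average at the transition state, and the saddle point is early. As for the whole passage, the path runs in one stage.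

Next comes the electron question. Across the frontier orbitals, the gap from the HOMO of partner A to the LUMO of partner B at B3LYP-D3(BJ)/def2-SVP, 5.0 eV, and the gap from the HOMO of partner B to the LUMO of partner A at B3LYP-D3(BJ)/def2-SVP, 5.0 eV, are about the same. Counting charge, partner B has given up 0.09 e of charge at the transition state, and partner A has taken up 0.09 e of charge at the transition state.

Now we turn to energies, and what follows is electronic energy at ωB97M-V/def2-TZVP on geometries from B3LYP-D3(BJ)/def2-SVP in the gas phase, with each barrier counted from the separated molecules, wherever nothing else is named. What does it cost to bend each partner into shape? In the calculation, the electronic distortion energy of partner A at B3LYP-D3(BJ)/def2-SVP in the gas phase, 17.4 kcal/mol, is larger than that of partner B, 8.7 kcal/mol. Once bent, the two meet with an electronic interaction energy of -35.7 kcal/mol between the two distorted partners at the transition state at B3LYP-D3(BJ)/def2-SVP in the gas phase.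

So how high is the pass? From the complex, the calculation finds a 6.7 kcal/mol barrier in electronic energy above the complex of the two partners at ωB97M-V/def2-TZVP//B3LYP-D3(BJ)/def2-SVP in the gas phase. The other count comes to a -5.8 kcal/mol barrier in electronic energy above the separated molecules at ωB97M-V/def2-TZVP//B3LYP-D3(BJ)/def2-SVP in the gas phase. Counted from the separated molecules this barrier is negative: the two first bind to a complex 12.5 kcal/mol below them, and the saddle point still lies below where they started.

And where does the step end? It closes on a reaction energy that comes to -50.0 kcal/mol in electronic energy between the separate, relaxed molecules of the two sides at ωB97M-V/def2-TZVP//B3LYP-D3(BJ)/def2-SVP in the gas phase.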